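`N#Cc1cccc([C:4]#[N+:7][O-:9])c1.COC(=O)[C:1]#[C:5]C(F)(F)F`

How far along its path does the saddle point of this step lie, and how does that stand among the steps of its class?

The ring of atoms in which the bonds change holds five atoms at the saddle point, C4, N7, O9, C1 and C5, and the reaction drawn around them is `N#Cc1cccc([C:4]#[N+:7][O-:9])c1.COC(=O)[C:1]#[C:5]C(F)(F)F>>COC(=O)[c:1]1[o:9][n:7][c:4](-c2cccc(C#N)c2)[c:5]1C(F)(F)F`. The step drawn here, read from left to right, is a 1,3-dipolar cycloaddition of a nitrile oxide to an alkyne.

The nitrile oxide is `N#Cc1cccc([C:4]#[N+:7][O-:9])c1`. Its benzene ring carries two groups in a meta relation: a cyano group and the chain of C4, N7 and O9. C4 is attached directly to the benzene ring and joined to N7 by a triple bond. N7 bears the formal positive charge, and O9, the terminal atom of the chain, bears the formal negative charge.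

The alkyne is `COC(=O)[C:1]#[C:5]C(F)(F)F`. C1 and C5 are joined by a triple bond, and neither carbon bears a hydrogen. C1 carries a methyl ester through the carbonyl carbon, and C5 carries a trifluoromethyl group.

Two new bonds join the two molecules. C4-C5 forms between the chain carbon of the nitrile oxide and the alkyne carbon that bears the trifluoromethyl group. O9-C1 forms between the oxygen and the alkyne carbon that bears the ester. No bond breaks as drawn. N7-O9 is kept as a ring bond, and C4-N7 and C5-C1, each triple in the reactants, are ring bonds of the product.

That product is `COC(=O)[c:1]1[o:9][n:7][c:4](-c2cccc(C#N)c2)[c:5]1C(F)(F)F`. Its ring runs O9, N7, C4, C5, C1 and back to O9, and it bears no formal charges. Each of its three carbons carries a substituent: C4 the cyanophenyl group, C5 the trifluoromethyl group and C1 the ester. N7 and O9 carry none. The ester therefore stands next to the ring oxygen, the aryl group next to the ring nitrogen, and the trifluoromethyl group between the two. The cyano group stays on the benzene ring, outside the new ring, and none of its bonds is among those that change.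

Energies are electronic, at B3LYP-D3(BJ)/def2-SVP in the gas phase, counted from the complex of the two partners; how far a bond has come means the share made of its change in Wiberg bond order between the path's two ends. This step's barrier is 13.8 kcal/mol and its reaction energy -76.0 kcal/mol. At the saddle point C4-C5 measures 2.22 Å (bond order 0.26) and O9-C1 measures 2.29 Å (bond order 0.20). 19%: so far, on the mean, the two forming bonds have come at the saddle point; over 118 steps of the class, computed alike, the median is 18%, and the middle eight tenths run from 16% to 20%: this step lies at the upper edge of that span, within a point of its end. Halved at the median of their reaction energies, -76.2 kcal/mol, these steps show a median of 17% at the saddle points of the more downhill half and of 19% in the other half: in this class the bonds have come less far at the saddle points of the more downhill steps; this step is of the less downhill half. Beside two other classes computed alike, from the most downhill on, each with its median reaction energy and the median of how far the bonds have come at its saddle points: this step's own class, 118 steps: -76.2 kcal/mol, 18%; 97 steps of the kind a transfer of two hydrogens from an amine borane to a carbonyl group: -15.3 kcal/mol, 38%; 73 steps of the kind a 1,5-shift of an acyl group between the two oxygens of an enol ester of a 1,3-dicarbonyl compound: +0.3 kcal/mol, 50%. A next step of this step's class has 2 points to allow for around the class's median: eight of ten or more of its steps keep within that; less far the more downhill that next step is.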